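Question: how high is the barrier for turning `C[C@H]1C[C@H:7]1[C:5]#[N:3]` into `[C-]#[N+][C@@H]1C[C@@H]1C`, estimated from its class and then checked against the calculation?

What can be said about this barrier before anything is computed for this molecule? The drawings come first. The reactant is a three-membered carbon ring that carries a methyl group on one ring carbon and a cyano group on the neighbouring ring carbon, C7. In the labelled reaction `C[C@H]1C[C@H:7]1[C:5]#[N:3]>>C[C@H]1C[C@H:7]1[N+:3]#[C-:5]` the cyano carbon is C5 and the nitrogen is N3. In the product the same two atoms are still joined to one another, but now N3 is the atom attached to C7, with a formal positive charge on N3 and a formal negative charge on the terminal C5. The bond C7-C5 breaks, and the bond C7-N3 forms. The ring, the methyl group and the bond between C5 and N3 stay as drawn. At the transition state the three reacting atoms C7, C5 and N3 form a ring of three atoms.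

To what set of reactions does this change of bonds belong? The class is defined by the bonds that form and break (C7-N3 forms, and C7-C5 breaks), by one reactant molecule and by the data set of Grambow, Pattanaik and Green, computed anew at B3LYP-D3(BJ)/def2-SVP; nothing else is shared by rule. The numbers of the class are counted over 49 of the reactions of this class from the data set of Grambow, Pattanaik and Green that we have computed anew, drawn by lot, each with a path of our own that joins its two ends.

Before a number is quoted, the convention: energies are given in electronic energy at ωB97M-V/def2-TZVP//B3LYP-D3(BJ)/def2-SVP in the gas phase, unless something else is named, and a barrier is counted from the minimum at the reactant end of the path. The anchor is a median barrier of the class of 58.4 kcal/mol in electronic energy above the minimum at the reactant end of the path. Toward the bottom of the spread stands a 10th-percentile barrier of the class of 50.4 kcal/mol. The energy balance of the set is described by a median reaction energy of the class of 20.3 kcal/mol in electronic energy.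

What does this give for the present molecule? Here the class card's estimate of 58.4 kcal/mol for the barrier in electronic energy above the minimum at the reactant end of the path at ωB97M-V/def2-TZVP//B3LYP-D3(BJ)/def2-SVP in the gas phase, made without this reaction, came out 2.4 kcal/mol too low. How reliable is such a figure across the set? The count yields a mean absolute error of 6.3 kcal/mol for the card's own estimate of the barrier in electronic energy (the median of the other members), each member left out in turn.

Now the molecule itself. The optimised path has a barrier of 60.8 kcal/mol in electronic energy above the minimum at the reactant end of the path at ωB97M-V/def2-TZVP//B3LYP-D3(BJ)/def2-SVP in the gas phase. From nitrile end to isonitrile end it shows a reaction energy of 21.7 kcal/mol in electronic energy between the minima at the two ends of the path at ωB97M-V/def2-TZVP//B3LYP-D3(BJ)/def2-SVP in the gas phase. As for the place of the saddle point along the path, this is a central transition state.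

How long are the two changing bonds at the saddle point? The set offers a median C7-C5 length of 1.80 Å at the transition states of the class and a 10th-percentile C7-C5 length of 1.69 Å. For the other bond it offers a 90th-percentile C7-N3 length of 2.04 Å. Carried over to this reaction, the class card's estimate of 1.85 Å for C7-N3 at the transition state, made without this reaction, came out 0.02 Å too long. For the bond to the cyano carbon, the class card's estimate of 1.80 Å for C7-C5 at the transition state, made without this reaction, came out 0.11 Å too long. The optimised saddle point of this molecule has lengths of 1.83 Å for C7-N3 and 1.69 Å for C7-C5 at the transition state.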